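Let us start with what stands on the board, `O=[C:2]1[O:8][CH2:5][C@H:9]1c1ccccn1>>O=[C:2]=[CH:9]c1ccccn1.[O:8]=[CH2:5]`. The reactant `O=[C:2]1[O:8][CH2:5][C@H:9]1c1ccccn1` is a four-membered ring built from C2, O8, C5 and C9. C2 carries the exocyclic carbonyl oxygen and is joined to the ring oxygen O8. C5 is a plain methylene between O8 and C9. C9 bears one hydrogen and the pyridyl ring, attached at the carbon next to the ring nitrogen.

The products tell us what has to happen. C9-C5 breaks and O8-C2 breaks, and the ring falls into two pieces. C9-C2 rises to a double bond, which leaves `O=C=Cc1ccccn1`, and C5-O8 rises to a double bond, which leaves `C=O`.

How high is the saddle point for this cleavage? And when we say "the barrier", which number do we mean? We need a convention before we write anything down: the level is ωB97M-V/def2-TZVP//B3LYP-D3(BJ)/def2-SVP in the gas phase and the energies are given in electronic energy, unless something else is named; a barrier is counted from the reactant at its lowest located minimum. Under that convention we write a barrier of 59.0 kcal/mol in electronic energy above the reactant at its lowest located minimum at ωB97M-V/def2-TZVP//B3LYP-D3(BJ)/def2-SVP in the gas phase.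

Now we walk through the kinds of energy, one at a time. With the vibrational ground state included, we have a barrier of 55.9 kcal/mol in electronic energy with zero-point energy above the reactant at its lowest located minimum at ωB97M-V/def2-TZVP//B3LYP-D3(BJ)/def2-SVP in the gas phase. The thermal terms come next, and going from electronic energy to enthalpy at B3LYP-D3(BJ)/def2-SVP in the gas phase lowers the barrier, counted from the reactant at its lowest located minimum, by 2.7 kcal/mol. Then the free energy: the calculation finds a barrier of 55.9 kcal/mol in free energy (harmonic, 1 atm) above the reactant at its lowest located minimum at ωB97M-V/def2-TZVP//B3LYP-D3(BJ)/def2-SVP in the gas phase. What about the standard state? For this step with one reactant molecule, we get a barrier of 55.9 kcal/mol in free energy (harmonic, 1 M) above the reactant at its lowest located minimum at ωB97M-V/def2-TZVP//B3LYP-D3(BJ)/def2-SVP in the gas phase.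

The same geometries can also be handed to other levels, so we put them in a row: on the geometries optimised at B3LYP-D3(BJ)/def2-SVP, the saddle point's and those of the minima on both sides, the barrier in electronic energy above the reactant at its lowest located minimum in the gas phase comes to 50.9 kcal/mol at B3LYP-D3(BJ)/def2-SVP, 51.2 kcal/mol at B3LYP/6-31G(d), 59.3 kcal/mol at ωB97X-D/6-311+G(d,p), 59.1 kcal/mol at ωB97X-D/def2-TZVP and 59.0 kcal/mol at ωB97M-V/def2-TZVP. Against the level of the geometry itself, in electronic energy in the gas phase, the change from B3LYP-D3(BJ)/def2-SVP to B3LYP/6-31G(d)//B3LYP-D3(BJ)/def2-SVP moves the barrier, counted from the reactant at its lowest located minimum, by 0.3 kcal/mol, which counts as about the same. For one of the range-separated levels, in electronic energy in the gas phase, the change from B3LYP-D3(BJ)/def2-SVP to ωB97X-D/def2-TZVP//B3LYP-D3(BJ)/def2-SVP raises the barrier, counted from the reactant at its lowest located minimum, by 8.2 kcal/mol.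

One item is still open, the soft vibrations. In the treatment after Grimme, the entropy of each vibration is placed between that of a harmonic oscillator and that of a free rotor, moving toward the rotor as the vibration gets softer, while zero-point energy and enthalpy stay harmonic. With that treatment the computed value becomes a barrier of 55.6 kcal/mol in free energy (low modes after Grimme, 1 atm) above the reactant at its lowest located minimum at ωB97M-V/def2-TZVP//B3LYP-D3(BJ)/def2-SVP in the gas phase.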